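`O[NH:7][C:8](=[CH2:4])[CH:5]=[CH2:2]`

N7-C2 and C5-C2 are the bonds to settle in `O[NH:7][C:8](=[CH2:4])[CH:5]=[CH2:2]>>O[N@H+:7]1[CH2:2][CH-:5][C:8]1=[CH2:4]`. The class of this step gathers steps that start from one molecule, drawn from a public data set and recomputed at one level, in each of which, as here, a carbon-nitrogen bond forms and a carbon-carbon double bond becomes a single bond. The class takes in which changing bonds share an atom and leaves out all else in a structure; in size the members go up to 10 non-hydrogen atoms.

What is the starting molecule? It is a neutral open chain of four carbons, C2, C5, C8 and C4, with two carbon-carbon double bonds, one between C2 and C5 and one between C8 and C4. C2 is a methylene end with two hydrogens, and C5 bears one hydrogen. C8 carries the nitrogen N7, which bears one hydrogen and a hydroxyl group.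

Which bonds change in the drawing? N7-C2 forms, and it joins the nitrogen to the methylene end of the chain. C5-C2 drops to a single bond. No bond breaks outright.

What is new in the product? The new bond closes a four-membered ring of N7, C2, C5 and C8, with C4 as a methylene group outside it on C8. N7 now has four different neighbours and a formal positive charge. C5 bears a formal negative charge, and the molecule as a whole remains neutral.

Both barriers count from the minimum at the reactant end of the path, at B3LYP-D3(BJ)/def2-SVP in the gas phase, with geometries and harmonic frequencies of that level; in this class one molecule passes through the saddle point. The energy that vibrations keep at absolute zero, the zero-point energy, differs between starting point and saddle point: that difference is added to the electronic barrier. With zero-point energy the barrier of this step reads 62.8 kcal/mol, in electronic energy 64.5 kcal/mol: they differ by the correction, -1.7 kcal/mol. 77 steps of the class are counted: their median correction is -2.0 kcal/mol, and four of five run from -2.7 kcal/mol to -1.3 kcal/mol; this step's correction lies inside that range. To estimate a further step of this class, take 2.0 kcal/mol off its electronic barrier and expect to be within 0.7 kcal/mol, as for at least four in five counted steps. The rule's answer for this step is 62.5 kcal/mol, the calculated barrier 62.8 kcal/mol; they part by 0.3 kcal/mol: inside the margin.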